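Bonds to make and break in `CC(=O)OC[C:3](=[CH2:6])[CH2:9][O:4][C:1]#[N:7]>>CC(=O)OC[C:3]([CH2:6][N:7]=[C:1]=[O:4])=[CH2:9]`: N7-C6 forms and O4-C9 breaks. The reactant is a cyanate on an allyl frame. O4 bridges the methylene C9 and the cyano carbon C1, and C1 has a triple bond to N7. C9 is joined to C3, the middle allyl carbon, and C3 has a double bond to C6, a terminal methylene that bears only its two hydrogens. The one substituent on the frame sits on C3: a methylene carrying an acetate ester through the ester's single-bonded oxygen. At the transition state the reacting atoms form a ring of six atoms: N7, C1, O4, C9, C3 and C6. In the same step C3-C6 drops to a single bond and C9-C3 rises to a double bond. On the other side of the ring, N7-C1 goes from a triple bond to a double bond, and C1-O4 rises to a double bond. The product is an isocyanate: N7 now hangs on the methylene C6, and C9 is the new terminal methylene.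

For this reaction's class there is a card (the numbers of one class's reactions, counted together), made from 34 reactions that we computed ourselves; as drawn, each is a [3,3]-sigmatropic rearrangement of an allylic cyanate or thiocyanate to an isocyanate or isothiocyanate; these reactions all start from an allyl cyanate. From member to member of the card the group on the middle allyl carbon of the cyanate changes; as drawn they differ in nothing else. The setting: electronic energy, ωB97M-V/def2-TZVP//B3LYP-D3(BJ)/def2-SVP, the gas phase; a barrier is measured from the minimum at the reactant end of the path. Eight of ten barriers of the card lie between 18.8 kcal/mol and 23.4 kcal/mol; the median is 20.0 kcal/mol. With each member left out in turn, the median of the others misses its barrier by 1.3 kcal/mol on the mean and comes within two kcal/mol for 79% of them. For this reaction, left out of the count, the card says 20.1 kcal/mol. For this reaction the calculation gives a barrier of 19.9 kcal/mol. This reaction's barrier falls inside the span of eight of ten of the card's barriers. At 0.2 kcal/mol too high, the estimate's miss is smaller than the card's mean error of 1.3 kcal/mol. At the saddle point, eight of ten of the card's reactions show N7-C6 at 2.33 Å to 2.44 Å; estimate 2.41 Å, calculation 2.42 Å; eight of ten of the card's reactions show O4-C9 at 1.97 Å to 2.07 Å; estimate 2.02 Å, calculation 1.99 Å.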